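Question: for the shift of a ring hydrogen onto the nitrogen of `Cn1cccc1`, how high is the barrier, and what does the transition state look like, set against a forecast made from the structures alone?

The forecaster could see the two drawn structures, the list of bonds that change, and the method and medium to be used. It could see no energy, no distance and no frequency from the calculation. The labelled reaction is `C[n:3]1ccc[cH:9]1>>C[NH+:3]1C=CC=[C-:9]1`. In the reactant, H9 sits on the ring carbon C9, and C9 is bonded directly to N3, which carries the methyl group. In the product `C[NH+:3]1[C-:9]=CC=C1`, the former H9 sits on N3, which now has a formal positive charge, and C9 has a formal negative charge. The N3-H9 bond forms and the C9-H9 bond breaks. N3, C9 and H9 make up a ring of three atoms at the transition state.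

The forecaster reasoned that a hydrogen moving between two atoms already bonded to each other would have to pass through a tight three-centre arrangement with both partial bonds bent away from their natural directions. It thought that such a shift should be costly by itself. The forecaster argued that the product would be poorly placed as well, since it separates charge without a surrounding medium and gives up the cyclic delocalisation of the ring. In the forecaster's view the carbon lone pair would find nothing nearby to take up its charge. From this the forecaster concluded that the transition state should look like the product, with the bond from carbon to hydrogen expected to be stretched and the bond from nitrogen to hydrogen expected to be already fairly short. The forecaster held that the return to the reactant would also have to pay for the three-centre arrangement, so that the barrier should stand above the product.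

Now the calculation, geometry ahead of energy. At the start the calculation gives a C9-H9 distance of 1.09 Å at the reactant end of the path. The saddle point shows 1.17 Å for N3-H9 and 1.42 Å for C9-H9 at the transition state, and it carries a single imaginary frequency of 1331i cm-1. For the electronic side, bond orders are Wiberg bond orders in the IAO basis and charges are IAO charges, at B3LYP-D3(BJ)/def2-SVP. The calculation gives an N3-H9 bond order of 0.52 at the transition state and a C9-H9 bond order of 0.34. As for the course of the path, along the path the bonds change in one stage. The charges at the saddle point show H9 with a charge of 0.28 e at the transition state and C9 with a charge of -0.33 e.

The energy needs a convention: unless something else is named, an energy here is an electronic energy at ωB97M-V/def2-TZVP on geometries from B3LYP-D3(BJ)/def2-SVP in the gas phase, and a barrier is counted from the minimum at the reactant end of the path. The calculation gives a barrier of 87.2 kcal/mol in electronic energy above the minimum at the reactant end of the path at ωB97M-V/def2-TZVP//B3LYP-D3(BJ)/def2-SVP in the gas phase. For the whole step it gives a reaction energy of 75.0 kcal/mol in electronic energy between the minima at the two ends of the path at ωB97M-V/def2-TZVP//B3LYP-D3(BJ)/def2-SVP in the gas phase.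

The verdicts come guess by guess. On the forming bond, the blind forecast of 1.25 Å for N3-H9 at the transition state came out 0.08 Å too long, which counts as a hit. On the breaking bond, the forecast of 1.42 Å for C9-H9 came out exactly right, which counts as a hit. On the place of the saddle point along the path, the blind forecast that the transition state would be late holds: the saddle point is late. On the height, the blind forecast of 72.0 kcal/mol for the barrier in electronic energy above the minimum at the reactant end of the path at ωB97M-V/def2-TZVP//B3LYP-D3(BJ)/def2-SVP in the gas phase came out 15.2 kcal/mol too low.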